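Let us start with what the forecaster has on the board: the two structures, the bonds that change, the level and the medium, and no number from the calculation. Here is the step as drawn: `O=C1CC[N+:2](=[CH2:8])[N-:9]1.Fc1c(F)c(F)c(C[C:5]#[CH:4])c(F)c1F>>O=C1CC[N:2]2[CH2:8][CH:4]=[C:5](Cc3c(F)c(F)c(F)c(F)c3F)[N:9]12`.

As drawn, from left to right, this step is a 1,3-dipolar cycloaddition of an azomethine imine to an alkyne.

Partner A is `[CH2:8]=[N+:2]1CCC(=O)[N-:9]1`, which bears N2, C8 and N9, and partner B is `[CH:4]#[C:5]Cc1c(F)c(F)c(F)c(F)c1F`, which bears C4 and C5.

Partner A is built on a five-membered ring with a carbonyl group and two adjacent nitrogen atoms. The positive nitrogen N2 carries the methylene end C8 through a double bond, and the negative nitrogen N9 sits beside the carbonyl carbon. Partner B is a terminal alkyne: C4 bears a hydrogen, and C5 bears a methylene group linked to a ring with five fluorine atoms. Two bonds form, C8-C4 and N9-C5. Meanwhile C8-N2 drops to a single bond and the triple bond C4-C5 becomes a double bond. N2 and N9 stay joined, so the new ring shares that nitrogen-nitrogen bond with the old one.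

The forecaster reasoned that the methylene group cut the fluorinated ring off from the triple bond. It concluded that the alkyne was an unactivated partner. It thought that the carbonyl group beside N9 damped the dipole. The alkyne should also pay for bending toward its product shape, and the forecaster expected all of this to show up in the barrier above the complex. It reasoned that C4 offered the larger orbital coefficient to C8. It expected N9 to reach C5 against the benzylic substituent. The forecaster judged both new bonds to stand clear of their product lengths at the saddle point. It concluded that the transition state would be central.

Now we leave the drawing and go to the calculation. What motion carries the pair across the saddle point? The optimised structure has a single imaginary frequency of 389i cm-1, and of the stretching of the two forming bonds in the imaginary mode, C8-C4 makes up 75%.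

We take the carbon-carbon contact next, where the structure shows a C8-C4 distance of 2.15 Å at the transition state. The forecast of 2.20 Å for C8-C4 proved 0.05 Å too long, which counts as a hit.

At the nitrogen-carbon contact we read an N9-C5 distance of 2.38 Å. The forecast of 2.45 Å for N9-C5 proved 0.07 Å too long, which counts as a hit.

For scale, we write the product beside these, with a C8-C4 distance of 1.51 Å at the product end of the path and an N9-C5 distance of 1.40 Å.

Before we go on to the electrons, a word on the quantities: charges are IAO charges and bond orders are Wiberg bond orders in the IAO basis, at B3LYP-D3(BJ)/def2-SVP. The saddle point carries a C8-C4 bond order of 0.36 at the transition state and an N9-C5 bond order of 0.21. The two old multiple bonds stand at a C8-N2 bond order of 1.40 and a C4-C5 bond order of 2.51.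

How far along the path does that place us? C8-C4 stands at 35% of its change in bond order, and N9-C5 stands at 20% of its change in bond order. The two forming bonds have made 27% of their change in bond order on average. The blind forecast that the transition state would be central does not hold: the saddle point is early.

On the timing of the bonds, along the path the bonds change in one stage, and along the path N9-C5 lags behind C8-C4.

We also put the charges on the board, reactant end on the left. The nitrogen terminus goes from -0.36 e on N9 at the reactant end of the path to -0.31 e on N9 at the transition state. Its partner atom goes from -0.02 e on C5 at the reactant end of the path to 0.01 e on C5 at the transition state.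

Now we turn to energies, and unless the sentence names something else, read every energy as electronic energy at ωB97M-V/def2-TZVP on geometries from B3LYP-D3(BJ)/def2-SVP in the gas phase and every barrier as measured from the complex of the two partners. What does it cost to bring each partner into shape? Partner A needs 11.7 kcal/mol of electronic energy to distort partner A into its transition-state shape at B3LYP-D3(BJ)/def2-SVP in the gas phase. Partner B needs 10.7 kcal/mol of electronic energy to distort partner B into its transition-state shape at B3LYP-D3(BJ)/def2-SVP in the gas phase. Against these stands an electronic interaction energy of -22.2 kcal/mol between the two distorted partners at the transition state at B3LYP-D3(BJ)/def2-SVP in the gas phase.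

Across the step as a whole we find a reaction energy of -50.4 kcal/mol between the minima at the two ends of the path, in electronic energy at ωB97M-V/def2-TZVP//B3LYP-D3(BJ)/def2-SVP in the gas phase.

And the height of the pass? The calculation gives a barrier that comes to 17.1 kcal/mol above the complex of the two partners, in electronic energy at ωB97M-V/def2-TZVP//B3LYP-D3(BJ)/def2-SVP in the gas phase. The blind forecast of 22.0 kcal/mol for the barrier in electronic energy above the complex of the two partners at ωB97M-V/def2-TZVP//B3LYP-D3(BJ)/def2-SVP in the gas phase proved 4.9 kcal/mol too high.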